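Start at the reactant end of the path, before any bond has started to change. The step as drawn, with the reacting atoms labelled, is `CO[C:2]1=[N:1][C@H:3]([N+](=O)[O-])[CH2:5]1>>CO[C:2](/[N:1]=[CH:3]/[N+](=O)[O-])=[CH2:5]`. As drawn, from left to right, this step is a four-electron ring opening of a 1-azetine.

The left-hand molecule, `CO[C:2]1=[N:1][C@H:3]([N+](=O)[O-])[CH2:5]1`, holds a four-membered ring of three carbons and one nitrogen. Walking round it by labels: N1 is double-bonded to C2, C2 is singly bonded to C5, C5 is singly bonded to C3, and C3 is singly bonded back to N1. Now the groups on those atoms. C2 carries a methoxy group through its oxygen, so the carbon end of the ring double bond is also bonded to oxygen. C3 carries a nitro group, attached through its nitrogen, which has the formal plus charge, while one of its oxygens has the formal minus charge. C3 also carries one hydrogen. Its four neighbours are all different, so C3 is a stereocentre in the reactant. C5 is a bare methylene with two hydrogens, and it stands between the methoxy-bearing carbon and the nitro-bearing carbon. N1 carries no group at all: its only neighbours are C2 and C3.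

The right-hand molecule, `[CH2:5]=[C:2](/[N:1]=[CH:3]/[N+](=O)[O-])OC`, is an open chain with no ring. Reading along it, C5 is a terminal methylene double-bonded to C2, C2 is singly bonded to N1, and N1 is double-bonded to C3. The methoxy group is still on C2, and the nitro group and the hydrogen are still on C3. No hydrogen changes its atom: C5 has two in both structures and C3 has one. C3 now has three neighbours, so the stereocentre is gone.

The bookkeeping comes straight from those two drawings. C5-C3 breaks. C5-C2 rises to a double bond. N1-C3 rises to a double bond. C2-N1 drops to a single bond. That is every one of the four ring bonds, one broken and three changing order, and no new connection appears between atoms that were not already bonded. The bonds from C2 to the methoxy oxygen and from C3 to the nitro nitrogen are not on the list of changes. The bond to follow along the path is C5-C3, the one that breaks.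

Energies are electronic, at B3LYP-D3(BJ)/def2-SVP in the gas phase, counted from the minimum at the reactant end of the path; how far a bond has come means the share made of its change in Wiberg bond order between the path's two ends. The barrier comes to 37.5 kcal/mol, the reaction energy to +8.9 kcal/mol. The saddle point in numbers: C5-C3 2.17 Å (bond order 0.53). 51%: so far the breaking bond has come at the saddle point; over 284 steps of the class, computed alike, the median is 46%, and the middle eight tenths run from 44% to 50%: this step lies at the upper edge of that span, within a point of its end. These steps split at their median reaction energy, -6.2 kcal/mol: the more downhill half has its saddle points at a median of 45%, the other half at 47%: in this class the bonds have come less far at the saddle points of the more downhill steps; this step is of the less downhill half. Three classes, computed alike and ordered by their median reaction energies, each with that median and, behind it, the median of how far the bonds have come at its saddle points: an allylboration of an aldehyde, 67 steps: -36.4 kcal/mol, 38%; a 6 pi electrocyclic ring closure, 174 steps: -22.7 kcal/mol, 40%; this step's class, 284 steps: -6.2 kcal/mol, 46%. In this step's class the bonds have come within 4 points of the class's median in eight of ten or more of the steps: so much to allow for on a next step of the class; less far the more downhill that next step is.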